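What a forecaster could see here is the drawn reaction and the two bonds that change: `C(=C/[C@H]1[N:1](CCC[CH2:9][Br:7])CCC1)(/C(=O)N(CC(=C)C)CC)c1ccccc1>>C(N(CC)C(/C(c1ccccc1)=C\[C@H]1[N+:1]2(CCC1)CCC[CH2:9]2)=O)C(=C)C.[Br-:7]`. What it could not see is any number of the calculation. In the reactant N1 carries a chain of four carbons, and the terminal carbon C9 bears Br7. N1-C9 forms and C9-Br7 breaks. In the product two five-membered rings share one nitrogen, which bears a positive formal charge, and bromide is the second product. As drawn, the step is a ring closure in which an amine expels bromide from its own chain.

The forecaster reasoned that a primary, unhindered carbon and a good leaving group would make the step intrinsically easy. It reasoned that a neutral molecule would here give a separated cation and anion with nothing around to ease the developing charge. The forecaster concluded that this would push the barrier up. The forecaster expected the tether to help, because only a few rotors would have to freeze. It argued that a chain of this length could not deliver a perfectly collinear approach. The forecaster assumed that this bending would cost some energy. The substituted ring carbon beside the nitrogen should add a further cost. For the transition state the forecaster expected a strongly stretched carbon-bromine bond. It expected the forming N1-C9 bond to be fairly short, though somewhat longer than in the product, since closing the ring would keep it from contracting further.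

Both energies and geometries were produced by a neural network potential named OrbMol v2. The zero is the minimum at the start of the path, in gas-phase free energy (298 K, 1 atm, low modes after Grimme), unless noted. For this step the computation yields a barrier of 22.0 kcal/mol. The blind forecast of 26.0 kcal/mol for the barrier was 4.0 kcal/mol too high. The balance of the step is a reaction energy that comes to -2.5 kcal/mol from start to end of the path, the products lying together as an ion pair. The path was followed from a single starting conformer.

Now the geometry, beginning with the bond that forms. The optimised product has N1-C9 of length 1.50 Å in the path's last minimum. The saddle point shows N1-C9 measuring 2.08 Å at the saddle. The guess of 2.02 Å for N1-C9 ended up 0.06 Å too short.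

Bond orders are Wiberg's, computed with GFN2-xTB. The saddle point carries N1-C9 with a bond order of 0.30 at the saddle, beside C9-Br7 with a bond order of 0.57.

There remains the bond to bromine. The optimised reactant has a C9-Br7 length of 1.96 Å at the start of the path. At the saddle point the computed structure has C9-Br7 measuring 2.47 Å in the transition structure. The forecast of 2.60 Å for C9-Br7 was 0.13 Å too long. The potential approximates ωB97M-V/def2-TZVPD.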